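Start with what sits at the reacting atoms in `c1cc([NH2:5])[cH:3][nH]1>>c1cc([NH3+:5])[c-:3][nH]1`: an amino group with its nitrogen N5 on one ring carbon, and the hydrogen H3 on the ring carbon next door, C3. A hydrogen-nitrogen bond forms and a carbon-hydrogen bond breaks: this step and the other members of its class, steps that start from one molecule, taken from two public data sets and computed anew, share this pattern of bonds. Membership goes by the changing bonds and by which of them share an atom, not by what else the molecule bears; the largest member has 9 non-hydrogen atoms. What molecule do you have in front of you? It is an aminopyrrole: a five-membered ring of four carbons and one nitrogen, and that ring nitrogen carries a hydrogen of its own. Where is C3? It stands between the ring nitrogen and the carbon that bears the amino group, and H3 is the one hydrogen on it. And N5? It carries two hydrogens and is bonded to that ring carbon. The molecule is drawn with no formal charge. Which bonds change, then? You have two to name: C3-H3 breaks and N5-H3 forms, in the same step. Look at the two atoms that share H3 in this change: C3 and N5 are not bonded to each other, and the carbon bearing the amino group stands between them. There is no second molecule on either side of the arrow. What is new in the product? N5 now bears three hydrogens and a formal positive charge, and C3 bears no hydrogen and a formal negative charge. In this class one molecule passes through the saddle point; level, geometries and harmonic frequencies: B3LYP-D3(BJ)/def2-SVP; an ideal gas, 298.15 K, 1 atm; barriers count from the minimum at the reactant end of the path. To reach a free energy of activation the electronic barrier is corrected for zero-point energy, for thermal enthalpy and, through minus the temperature times its change, for entropy. This step's barrier: 74.3 kcal/mol in electronic energy, 71.8 kcal/mol in free energy; the correction is -2.5 kcal/mol. 197 of this class's steps give a median correction of -3.7 kcal/mol; their middle four fifths span -4.4 kcal/mol to -3.0 kcal/mol; the step told here lies over that range. With only the electronic barrier of a further step in hand: take off 3.7 kcal/mol, keep 0.7 kcal/mol as margin; at least four of five counted steps lay inside. Tried on this step: 74.3 kcal/mol with 3.7 kcal/mol taken off comes to 70.6 kcal/mol; the calculation gives 71.8 kcal/mol: 1.2 kcal/mol off, outside the margin.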